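The drawing comes first, and it needs no calculation: `Br[C:1]([CH:7]=[CH2:2])=[CH2:4].N#Cc1ccc(C[CH:6]=[O:9])cc1>>N#Cc1ccc(C[C@H:6]2[CH2:4][C:1](Br)=[CH:7][CH2:2][O:9]2)cc1`. What sits on the reacting atoms? Bromine stands on C1, an inner carbon of the chain C4, C1, C7, C2. The aldehyde carbon C6 carries a methylene group, and that group leads to the benzene ring with the cyano group. Two bonds must form, C4-C6 and C2-O9, so a six-membered ring closes. C6-O9 drops to a single bond, C4-C1 and C7-C2 drop to single bonds, and C1-C7 rises to a double bond. As drawn, from left to right, this step is a hetero-Diels-Alder reaction of a diene with a heterodienophile.

What might one predict from this alone? One would expect the bromine on C1 to leave the diene neither much helped nor much hurt. The forecaster reasoned that the cyanophenyl group should reach the carbonyl only weakly from one carbon away. The forecaster thought an uncatalysed carbonyl a poor partner for a diene, and it expected a barrier above that of an all-carbon case. The forecaster reasoned that two pi bonds would be traded for two sigma bonds. It expected the strong carbonyl pi bond and the lost diene conjugation to leave a real driving force, smaller than in an all-carbon case.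

A barrier means nothing until its terms are fixed. Unless something else is named, an energy here is an electronic energy at ωB97M-V/def2-TZVP on geometries from B3LYP-D3(BJ)/def2-SVP in the gas phase and a barrier is counted from the separated molecules. The path computed for this step runs through the endo saddle point. How high is the saddle point, then? The calculation gives a 24.1 kcal/mol barrier at ωB97M-V/def2-TZVP//B3LYP-D3(BJ)/def2-SVP in the gas phase, in electronic energy, above the separated molecules. For that climb, the blind forecast of 27.0 kcal/mol for the barrier in electronic energy above the separated molecules at ωB97M-V/def2-TZVP//B3LYP-D3(BJ)/def2-SVP in the gas phase turned out 2.9 kcal/mol too high.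

Are the separated molecules the right zero, though? The partners also form a complex, and that minimum offers a 29.5 kcal/mol barrier at ωB97M-V/def2-TZVP//B3LYP-D3(BJ)/def2-SVP in the gas phase, in electronic energy, above the complex of the two partners. How far apart do the two zeros lie on the geometry's own level? Counted from the complex of the two partners the barrier in electronic energy at B3LYP-D3(BJ)/def2-SVP in the gas phase is 7.5 kcal/mol higher than counted from the separated molecules. The depth of the complex is no sharp number here: in a double-zeta basis close partners borrow each other's basis functions, and that lowers both the complex and the transition state by a few kcal/mol against the separated molecules.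

What does a change of method do on fixed structures? One set of structures, the saddle point and the minima on both sides as optimised at B3LYP-D3(BJ)/def2-SVP, gives a barrier in electronic energy above the separated molecules in the gas phase of 16.9 kcal/mol at B3LYP-D3(BJ)/def2-SVP, 16.2 kcal/mol at B3LYP-D3(BJ)/6-31G(d), 15.2 kcal/mol at PBE0-D3(BJ)/def2-SVP, 18.8 kcal/mol at PBE0-D3(BJ)/def2-TZVP and 24.1 kcal/mol at ωB97M-V/def2-TZVP. Set against the starting level, going from B3LYP-D3(BJ)/def2-SVP to B3LYP-D3(BJ)/6-31G(d)//B3LYP-D3(BJ)/def2-SVP, in electronic energy in the gas phase, moves the barrier, counted from the separated molecules, by 0.7 kcal/mol: the two values count as about the same. Going from B3LYP-D3(BJ)/def2-SVP to PBE0-D3(BJ)/def2-SVP//B3LYP-D3(BJ)/def2-SVP, in electronic energy in the gas phase, lowers the barrier, counted from the separated molecules, by 1.7 kcal/mol, and going from B3LYP-D3(BJ)/def2-SVP to PBE0-D3(BJ)/def2-TZVP//B3LYP-D3(BJ)/def2-SVP, in electronic energy in the gas phase, raises the barrier, counted from the separated molecules, by 1.9 kcal/mol.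

And what does a surrounding continuum do? The barrier, counted from the separated molecules, rises by 3.0 kcal/mol on the way from the gas phase into a conductor-like polarizable continuum model of acetonitrile, at B3LYP-D3(BJ)/def2-SVP, in electronic energy, and the barrier, counted from the separated molecules, rises by 2.7 kcal/mol on the way from the gas phase into the SMD (solvation model based on density) continuum model of acetonitrile, at B3LYP-D3(BJ)/def2-SVP, in electronic energy. The barrier, counted from the separated molecules, rises by 1.6 kcal/mol on the way from the gas phase into a conductor-like polarizable continuum model of toluene, at B3LYP-D3(BJ)/def2-SVP, in electronic energy, and the barrier, counted from the separated molecules, rises by 1.5 kcal/mol on the way from the gas phase into the SMD (solvation model based on density) continuum model of toluene, at B3LYP-D3(BJ)/def2-SVP, in electronic energy.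

Where does the step lead? The step shows a reaction energy of -21.7 kcal/mol at ωB97M-V/def2-TZVP//B3LYP-D3(BJ)/def2-SVP in the gas phase, in electronic energy, between the minima at the two ends of the path. It carries a reaction energy of -20.5 kcal/mol at B3LYP-D3(BJ)/def2-SVP in the gas phase, in electronic energy, between the minima at the two ends of the path. It also has a reaction energy of -30.5 kcal/mol at ωB97M-V/def2-TZVP//B3LYP-D3(BJ)/def2-SVP in the gas phase, in electronic energy, between the separate, relaxed molecules of the two sides. The blind forecast of -19.0 kcal/mol for the reaction energy in electronic energy between the separate, relaxed molecules of the two sides at ωB97M-V/def2-TZVP//B3LYP-D3(BJ)/def2-SVP in the gas phase turned out 11.5 kcal/mol too high.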